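Only the drawn structures, the bonds that change, the level and the medium were open to the forecaster. It could see atoms, connections and formal charges, and it could see no energy, no distance and no orbital value from the calculation. The step as drawn is `C[CH:4]=[N+:9]=[N-:6].CC(C)(C)O[C:7](C)=[CH2:3]>>CC(C)(C)O[C@:7]1(C)[N:6]=[N:9][C@H:4](C)[CH2:3]1`. The step drawn here, read from left to right, is a 1,3-dipolar cycloaddition of a diazo compound to an alkene. Partner A is `C[CH:4]=[N+:9]=[N-:6]`, which bears C4, N6 and N9, and partner B is `[CH2:3]=[C:7](C)OC(C)(C)C`, which bears C3 and C7.

In partner A, C4 carries a methyl group and a hydrogen and is doubly bonded to N9. N9 bears the formal positive charge, and the terminal atom N6 bears the formal negative one. In partner B, C3 is the methylene end of a double bond to C7, and C7 carries a methyl group and a tert-butoxy group. The product is a five-membered ring of C3, C4, N9, N6 and C7. C4-C3 forms and N6-C7 forms. C4-N9 drops to a single bond, and C3-C7 drops to a single bond.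

The forecaster reasoned that partner A would be a nucleophilic dipole with its occupied orbital raised by the methyl group on C4. It reasoned that partner B would be an electron-rich alkene with its occupied orbital raised strongly by the tert-butoxy group and modestly by the methyl group on C7. Two such partners should make a poorly matched pair. The barrier should therefore stand above that of an unsubstituted diazoalkane adding to a plain alkene. The forecaster expected the fully substituted C7 to add a further cost.

The forecaster reasoned that C3 would carry the largest coefficient of the occupied orbital of partner B. The forecaster mistakenly judged C4, rather than the unsubstituted N6, to be the more accessible end of the dipole. C4-C3 should therefore be the shorter of the two forming bonds at the transition state. The forecaster argued that the oxygen would donate density to C7 (probably a mistake, since in an enol ether that density goes to the far carbon, here C3) and that nitrogen would approach C7 reluctantly. N6-C7 should therefore stay the longer one. The forecaster expected a strongly exothermic step in which two sigma bonds would replace pi bonds. The forecaster concluded that the transition state should be early and that both forming bonds should still be long.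

Now the calculation. Here the level is ωB97M-V/def2-TZVP//B3LYP-D3(BJ)/def2-SVP in the gas phase, energies are told in electronic energy and a barrier is measured from the separated molecules, save where something else is named. The frontier orbitals of the two molecules come first. For partner A the calculation has the HOMO of partner A at -5.7 eV at B3LYP-D3(BJ)/def2-SVP and the LUMO of partner A at -1.2 eV at B3LYP-D3(BJ)/def2-SVP. Partner B comes with the HOMO of partner B at -6.3 eV at B3LYP-D3(BJ)/def2-SVP and the LUMO of partner B at 0.6 eV at B3LYP-D3(BJ)/def2-SVP. The gap from the HOMO of partner B to the LUMO of partner A at B3LYP-D3(BJ)/def2-SVP, 5.1 eV, is smaller than the gap from the HOMO of partner A to the LUMO of partner B at B3LYP-D3(BJ)/def2-SVP, 6.3 eV.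

How high is the climb to the saddle point? It comes out as a 20.8 kcal/mol barrier at ωB97M-V/def2-TZVP//B3LYP-D3(BJ)/def2-SVP in the gas phase, in electronic energy, above the separated molecules. The blind forecast of 19.0 kcal/mol for the barrier in electronic energy above the separated molecules at ωB97M-V/def2-TZVP//B3LYP-D3(BJ)/def2-SVP in the gas phase came out 1.8 kcal/mol too low, which counts as a hit. Across the whole step the computed energies give a -39.6 kcal/mol reaction energy at ωB97M-V/def2-TZVP//B3LYP-D3(BJ)/def2-SVP in the gas phase, in electronic energy, between the separate, relaxed molecules of the two sides.

The geometry of the saddle point comes next. The optimised structure, with a single imaginary frequency of 482i cm-1, has a C4-C3 distance of 2.23 Å at the transition state. The forecast of 2.20 Å for C4-C3 came out 0.03 Å too short, which counts as a hit. For the other forming bond the same structure has an N6-C7 distance of 2.44 Å. The forecast of 2.55 Å for N6-C7 came out 0.11 Å too long, which counts as a hit. In the closed ring the path ends with a C4-C3 distance of 1.53 Å at the product end of the path and an N6-C7 distance of 1.52 Å. Turning to the motion that carries the saddle point toward that ring, C4-C3 makes up 69% of the stretching of the two forming bonds in the imaginary mode, and N6-C7 makes up 31% of the stretching of the two forming bonds in the imaginary mode.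

How far have the bonds come at the saddle point? Bond orders are Wiberg bond orders in the IAO basis and charges are IAO charges, at B3LYP-D3(BJ)/def2-SVP. The bond order of N6-C7 at the transition state, 0.23, is smaller than that of C4-C3, 0.34. Inside the two partners the same structure carries a bond order of 1.29 for C4-N9 at the transition state, a bond order of 1.53 for C3-C7 and a bond order of 2.23 for N9-N6. Measured along the whole path, C4-C3 has made 34% of its change in bond order, and N6-C7 has made 25% of its change in bond order. On average the two forming bonds stand at 30% of their change in bond order. The blind forecast that the transition state would be early holds: the transition state is early.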